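`c1cc([C@@H:4]([O:1][CH:3]=[CH2:5])[CH:2]=[CH2:8])ccn1`

One change only: the group on C4. In `[CH2:5]=[CH:3][O:1][C@@H:4]([CH:2]=[CH2:8])c1ccncc1` C4 carries a 4-pyridyl group, in `[CH2:5]=[CH:3][O:1][C@H:4]([CH:2]=[CH2:8])C(=O)NC` a methylcarbamoyl group, and the rest of the two reactants is the same. Reading the skeleton: C4 is bonded to O1 and to C2, C2 is doubly bonded to C8, and O1 is bonded to C3, which is doubly bonded to C5. In the step, C5-C8 forms and O1-C4 breaks. Around them, C3-O1 rises to a double bond, C4-C2 rises to a double bond, C5-C3 drops to a single bond and C2-C8 drops to a single bond. The varied group sits directly on a reacting atom, one that loses a bond: O1-C4.

Open questions for these notes. What does swapping the group do to the barrier? At the transition state, how does the bond on the changed carbon stand against the new bond at the other end of the ring? Does the swap show up in how far the bonds have moved, or in where the step ends?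

Energies are given in electronic energy at ωB97M-V/def2-TZVP//B3LYP-D3(BJ)/def2-SVP in the gas phase, unless something else is named, and a barrier is counted from the reactant at its lowest located minimum. For the swap itself, from the 4-pyridyl member to the methylcarbamoyl member the barrier in electronic energy above the reactant at its lowest located minimum at ωB97M-V/def2-TZVP//B3LYP-D3(BJ)/def2-SVP in the gas phase goes up by 2.1 kcal/mol, from 30.8 kcal/mol to 32.9 kcal/mol.

Now the two saddle points, one at a time. The 4-pyridyl member has its six reacting atoms in a ring, a chair. The methylcarbamoyl member has its six reacting atoms in a ring, a chair, with the amide carbonyl group s-cis to the double bond forming between C4 and C2.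

Next, the bonds. By bond order is meant the Wiberg bond order in the IAO basis, at B3LYP-D3(BJ)/def2-SVP. The bond to ask about is O1-C4, on the carbon that carries the group, and then C5-C8. Which of the two has come further in each member? O1-C4 is further along than C5-C8 at the transition state of the 4-pyridyl member. Turning to the methylcarbamoyl structure, O1-C4 is further along than C5-C8 at the transition state of the methylcarbamoyl member.

Where does the saddle point sit along the path? The transition state is central in both members.

And how far have the bonds come, and how evenly? The two members are about the same in the mean share of their change in bond order that the two forming and breaking bonds have made, the share of its change in bond order that C5-C8 has made, the share of its change in bond order that O1-C4 has made and the synchronicity, all at the transition state.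

The step ends in open chains, `[O:1]=[CH:3][CH2:5][CH2:8]/[CH:2]=[CH:4]/c1ccncc1` and `CNC(=O)/[CH:4]=[CH:2]/[CH2:8][CH2:5][CH:3]=[O:1]`, with the group now on the new double bond between C4 and C2. For the energy of that step, the reaction energy in electronic energy between the separate, relaxed molecules of the two sides at ωB97M-V/def2-TZVP//B3LYP-D3(BJ)/def2-SVP in the gas phase for the 4-pyridyl member, -19.8 kcal/mol, is lower than that for the methylcarbamoyl member, -18.1 kcal/mol.

One final look at the pair of barriers, this time from the geometry step: the barrier in electronic energy above the reactant at its lowest located minimum at B3LYP-D3(BJ)/def2-SVP in the gas phase for the methylcarbamoyl member, 26.5 kcal/mol, is higher than that for the 4-pyridyl member, 24.9 kcal/mol.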